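`C[C:5](=[CH2:8])[C:3](F)=[CH2:1].C/[N:6]=[CH:4]/c1cccnc1`

Start with the ring of six reacting atoms: C1, C3, C5, C8, C4 and N6. You can read all six off this reaction, drawn for the 3-pyridyl member: `C[C:5](=[CH2:8])[C:3](F)=[CH2:1].C/[N:6]=[CH:4]/c1cccnc1>>C[C:5]1=[C:3](F)[CH2:1][N:6](C)[C@H:4](c2cccnc2)[CH2:8]1`. The diene `[CH2:8]=[C:5](C)[C:3](=[CH2:1])F` brings C1, C3, C5 and C8, and its partner `C/[N:6]=[CH:4]/c1cccnc1` brings C4 and N6. Two bonds form, C8-C4 and C1-N6, and they close the ring. In the same step, C5-C3 rises to a double bond. C8-C5 drops to a single bond, C3-C1 drops to a single bond, and C4-N6 drops to a single bond.

What do we change? Only the group on C4. In the second member the 3-pyridyl ring gives way to cyclopropyl, as in `C/N=C/C1CC1`, the diene stays untouched, and the reaction reads `C[C:5](=[CH2:8])[C:3](F)=[CH2:1].C/[N:6]=[CH:4]/C1CC1>>C[C:5]1=[C:3](F)[CH2:1][N:6](C)[C@@H:4](C2CC2)[CH2:8]1`. Where does the change sit? Right on C4, an atom that gains a bond, the new bond C8-C4.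

You have three questions now. How high is the barrier in each member? How does C8-C4, the bond that starts at the varied carbon, stand beside C1-N6 at the other side of the ring? And what charge sits on C4?

Take the barrier. Unless the sentence names something else, read every energy as electronic energy at ωB97M-V/def2-TZVP on geometries from B3LYP-D3(BJ)/def2-SVP in the gas phase and every barrier as measured from the separated molecules. For this pair, from the cyclopropyl member to the 3-pyridyl member the barrier in electronic energy above the separated molecules at ωB97M-V/def2-TZVP//B3LYP-D3(BJ)/def2-SVP in the gas phase goes down by 2.1 kcal/mol, from 27.9 kcal/mol to 25.8 kcal/mol.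

Now open up each transition state. The charges are IAO charges and the bond orders are of Wiberg's kind, in the IAO basis, at B3LYP-D3(BJ)/def2-SVP. Begin with C8-C4, the bond on the carbon you changed. How does it stand beside C1-N6 with cyclopropyl on C4? At the transition state of the cyclopropyl member, C8-C4 is less advanced than C1-N6. And with the 3-pyridyl ring there? At the transition state of the 3-pyridyl member, C8-C4 is less advanced than C1-N6. Set the two members next to each other, and the two members are about the same in the share of its change in bond order that C8-C4 has made, the share of its change in bond order that C1-N6 has made, the charge on C1 and the charge on N6, all at the transition state. The transition state is early in both members.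

Now go to the two ends of C8-C4. On the carbon that carries the group, the charge on C4 at the transition state of the 3-pyridyl member, -0.04 e, is more negative than that at the transition state of the cyclopropyl member, -0.01 e. At the other end, the cyclopropyl member has C8 with a charge of -0.35 e at the transition state of the cyclopropyl member, and the 3-pyridyl member has C8 with a charge of -0.33 e at the transition state of the 3-pyridyl member.

Where does the step end? Both products keep the closed ring, with C5-C3 as its double bond and the group still on C4, as in `CC1=C(F)CN(C)[C@H](c2cccnc2)C1` and `CC1=C(F)CN(C)[C@@H](C2CC2)C1`. For the energy of that whole change, the reaction energy in electronic energy between the separate, relaxed molecules of the two sides at ωB97M-V/def2-TZVP//B3LYP-D3(BJ)/def2-SVP in the gas phase for the cyclopropyl member, -32.7 kcal/mol, and that for the 3-pyridyl member, -31.9 kcal/mol, are about the same.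

Finally, look at the two barriers once again: the barrier in electronic energy above the separated molecules at B3LYP-D3(BJ)/def2-SVP in the gas phase for the 3-pyridyl member, 17.4 kcal/mol, is lower than that for the cyclopropyl member, 20.9 kcal/mol.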